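`CO[C:6](C)=[C:7]=O.FC(F)[CH:3]=[O:5]`

C6 carries a methoxy group and a methyl group, and a double bond joins it to C7 in `CO[C:6](C)=[C:7]=O`. C7 holds only C6 and the ketene oxygen. In the partner `FC(F)[CH:3]=[O:5]`, C3 is an aldehyde carbon: it bears one hydrogen and a difluoromethyl group, and a double bond joins it to O5. O5 has no other neighbour.

The product `CO[C@@:6]1(C)[C:7](=O)[O:5][C@H:3]1C(F)F` is drawn with a four-membered ring that contains one oxygen. C6 keeps its methoxy and methyl groups, C3 keeps its hydrogen and its difluoromethyl group, and C7 keeps its oxygen as a carbonyl oxygen. Two bonds form, C6-C3 and C7-O5. C6-C7 drops to a single bond, and C3-O5 drops to a single bond.

What should these groups do to the reaction? The forecaster reasoned that the methoxy oxygen would push density onto C6 and make it strongly nucleophilic, but that reason is mistaken: the methoxy group donates toward the far carbon, C7, and C6 is nucleophilic through the ketene's own polarisation. The difluoromethyl group should pull density from C3 and make it unusually electrophilic, and it should also make O5 a poorer nucleophile. The forecaster concluded that the two partners would be matched in one direction, from C6 toward C3. C7 should then take on acylium-like character, and O5 should become alkoxide-like. The forecaster expected C6-C3 to change before C7-O5, with O5 swinging onto C7 as a second event. The path would therefore run in two stages, and the transition state would be central. The forecaster judged that forming the ring and losing the ketene conjugation would cost something, and it guessed a value for the barrier above the complex.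

Now to the calculation. The level is B3LYP-D3(BJ)/def2-SVP in the gas phase and the energies are given in electronic energy, unless something else is named; a barrier is counted from the complex of the two partners. Throughout, bond orders are Wiberg bond orders in the IAO basis.

Where do the four reacting atoms stand near the start of the stretch? 3% into the stretch of the path in which the bonds change, the electronic energy at B3LYP-D3(BJ)/def2-SVP in the gas phase stands at 12.3 kcal/mol above the complex of the two partners; C6-C3 is 2.46 Å long (bond order 0.09), C7-O5 is 2.47 Å long (0.04).

How high is the pass between the two ends of the path? The summit comes out with a barrier in electronic energy above the complex of the two partners at B3LYP-D3(BJ)/def2-SVP in the gas phase that comes to 23.2 kcal/mol. Beside it stands a barrier in electronic energy above the complex of the two partners at ωB97M-V/def2-TZVP//B3LYP-D3(BJ)/def2-SVP in the gas phase that comes to 25.0 kcal/mol. On the height, the blind forecast of 20.0 kcal/mol for the barrier in electronic energy above the complex of the two partners at B3LYP-D3(BJ)/def2-SVP in the gas phase came out 3.2 kcal/mol too low.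

Where on the path does that summit stand? The transition state lies at 27% of the stretch of the path in which the bonds change. The blind forecast that the transition state would be central does not hold: judged by how far the bond changes have come, the transition state is early.

What do the same two distances look like past the summit? Next comes this point on the way to the ring: 51% into the stretch of the path in which the bonds change, the electronic energy at B3LYP-D3(BJ)/def2-SVP in the gas phase stands at 3.8 kcal/mol above the complex of the two partners; C6-C3 is 1.82 Å long (bond order 0.71), C7-O5 is 1.64 Å long (0.71).

Does the path as a whole run in one sweep, or does it pause on the way? The blind forecast that the path would run in two stages does not hold: along the path the bonds change in one stage.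

That leaves the two new bonds, and how they share the path. C6-C3 is half changed at 35% of the stretch of the path in which the bonds change, and C7-O5 is half changed at 40% of that stretch. The blind forecast that C6-C3 would change before C7-O5 along the path stays open: the calculation does not settle it.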